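What happens between this aryl azide and this alkyne, and how high is the barrier?

Start with the groups on the reacting atoms, in the reaction as drawn: `FC(F)(F)c1ccc([N:1]=[N+:7]=[N-:8])cc1.CC[C:9]#[C:2]C>>CC[c:9]1[n:1](-c2ccc(C(F)(F)F)cc2)[n:7][n:8][c:2]1C`. The step drawn here, read from left to right, is a 1,3-dipolar cycloaddition of an azide to an alkyne.

The azide is a chain of three nitrogens: N1, N7 and N8. N1 is the inner end. It is bonded to a carbon of a benzene ring, and the trifluoromethyl group stands on that ring para to it. N7, in the middle, carries the formal positive charge. N8, the outer end, carries the formal negative charge and bears no further group.

The partner is a five-carbon alkyne whose triple bond lies inside the chain, between C9 and C2. C9 bears an ethyl group, C2 bears a methyl group, and neither carbon bears a hydrogen. The two alkyne ends are therefore different, and the labels tell which one meets which nitrogen: N1, with its aryl group, pairs with C9, the carbon with the ethyl group, and the bare N8 pairs with C2, the carbon with the methyl group.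

The new bonds are N1-C9 and N8-C2, and both form in the same step. N1-N7, drawn as a double bond in the azide, drops to a single bond. C9-C2 is a triple bond in the alkyne and a bond of the new ring in the product.

The product is a triazole, a five-membered ring of three nitrogens and two carbons, with the aryl group on N1, the ethyl group on C9 and the methyl group on C2.

Barriers from the separated molecules, in electronic energy, in the gas phase, on geometries optimised at B3LYP-D3(BJ)/def2-SVP. This step's barrier reads 14.4 kcal/mol at B3LYP-D3(BJ)/def2-SVP and 20.4 kcal/mol at ωB97M-V/def2-TZVP, a move by +6.0 kcal/mol. In its class, 125 steps computed alike, the same change comes to +5.8 kcal/mol in the median and to between +5.1 kcal/mol and +6.7 kcal/mol in eight of ten: this step lies inside that span. The barrier at B3LYP-D3(BJ)/def2-SVP with the class's median added came within 0.9 kcal/mol of the barrier at ωB97M-V/def2-TZVP in eight of ten or more of these steps: allow for as much on a next step of the class. For this step too the sum came within the allowance: 20.2 kcal/mol, 0.2 kcal/mol from its barrier at ωB97M-V/def2-TZVP.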